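`F/[CH:2]=[CH:3]/[CH:1]=[CH2:6].C1CC1[CH:7]=[O:4]`

Notes to self on the bonds to be made and unmade. C6-C7 forms and C2-O4 forms, and these two new bonds join the diene `[CH2:6]=[CH:1]/[CH:3]=[CH:2]/F` to the aldehyde `[O:4]=[CH:7]C1CC1`. C6-C1 drops to a single bond, C3-C2 drops to a single bond, and C7-O4 drops to a single bond. C1-C3 rises to a double bond. With labels the whole step is `F/[CH:2]=[CH:3]/[CH:1]=[CH2:6].C1CC1[CH:7]=[O:4]>>F[C@@H:2]1[CH:3]=[CH:1][CH2:6][C@H:7](C2CC2)[O:4]1`. The fluorine stands on C2, the carbon that picks up O4. The cyclopropyl group stands on C7, the carbon that picks up the methylene end C6. The product `F[C@@H]1C=CC[C@H](C2CC2)O1` holds a ring with one oxygen in it and keeps the cyclopropyl ring untouched.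

At the saddle point the reacting atoms form a ring of six atoms, and the approach is endo. Saddle point and minima on both sides were optimised at B3LYP-D3(BJ)/def2-SVP in the gas phase; every other level below is a single point on those geometries.

Questions to keep open. How high is the climb at the geometry's own level? What is the energy of the product side against the reactant side? How does the number differ once the dispersion term, the basis set or the whole level is exchanged?

Convention for these notes: what follows is electronic energy at B3LYP-D3(BJ)/def2-SVP in the gas phase wherever nothing else is named, with each barrier counted from the separated molecules. For the climb the calculation finds a barrier of 20.9 kcal/mol in electronic energy above the separated molecules at B3LYP-D3(BJ)/def2-SVP in the gas phase. For the two sides it returns a reaction energy in electronic energy between the separate, relaxed molecules of the two sides at B3LYP-D3(BJ)/def2-SVP in the gas phase that comes to -30.2 kcal/mol.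

Now the same method with the dispersion term taken off, which leaves a barrier of 28.3 kcal/mol in electronic energy above the separated molecules at B3LYP/def2-SVP//B3LYP-D3(BJ)/def2-SVP in the gas phase. As for that term itself, at B3LYP-D3(BJ)/def2-SVP, in electronic energy, the D3(BJ) dispersion term lowers the barrier, counted from the separated molecules, by 7.3 kcal/mol.

Next, the dispersion term back on and the other basis set, which on the same geometries brings a barrier of 20.5 kcal/mol in electronic energy above the separated molecules at B3LYP-D3(BJ)/6-31G(d)//B3LYP-D3(BJ)/def2-SVP in the gas phase. On the shift, in electronic energy in the gas phase, the change from B3LYP-D3(BJ)/def2-SVP to B3LYP-D3(BJ)/6-31G(d)//B3LYP-D3(BJ)/def2-SVP moves the barrier, counted from the separated molecules, by 0.4 kcal/mol, which counts as about the same.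

Then the two levels of the next family. For one of them, in electronic energy in the gas phase, the change from B3LYP-D3(BJ)/def2-SVP to PBE0-D3(BJ)/def2-SVP//B3LYP-D3(BJ)/def2-SVP lowers the barrier, counted from the separated molecules, by 2.4 kcal/mol. For its partner, in electronic energy in the gas phase, the change from B3LYP-D3(BJ)/def2-SVP to PBE0-D3(BJ)/def2-TZVP//B3LYP-D3(BJ)/def2-SVP moves the barrier, counted from the separated molecules, by 0.2 kcal/mol, which counts as about the same.

The remaining level yields a barrier of 24.5 kcal/mol in electronic energy above the separated molecules at M06-2X/6-311+G(d,p)//B3LYP-D3(BJ)/def2-SVP in the gas phase. Its reaction side is a reaction energy in electronic energy between the separate, relaxed molecules of the two sides at M06-2X/6-311+G(d,p)//B3LYP-D3(BJ)/def2-SVP in the gas phase that comes to -32.5 kcal/mol. Against the geometry's own level, in electronic energy in the gas phase, the change from B3LYP-D3(BJ)/def2-SVP to M06-2X/6-311+G(d,p)//B3LYP-D3(BJ)/def2-SVP raises the barrier, counted from the separated molecules, by 3.6 kcal/mol.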